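How high is the barrier for the loss of carbon dioxide from `CC(C)(C)[C@@H:6]1[CH:1]=[CH:5][CH2:7][C:8](=O)[O:4]1` toward each of the two alkene geometries, and where do the two transition states differ?

Two bonds have to break: C7-C8 and C6-O4. Alongside them, C7-C5 rises to a double bond, C1-C6 rises to a double bond and O4-C8 rises to a double bond, while C5-C1 drops to a single bond. The starting structure is a six-membered ring of five carbons and one oxygen. Read around the ring from C6: C1, C5, C7, C8, O4, and back to C6. C6 carries the tert-butyl group, C1 and C5 share the ring double bond, C7 is a methylene group and C8 carries the carbonyl oxygen. The departing unit is C8 with its two oxygens, and it leaves as `O=[C:8]=[O:4]`. Each breaking bond ties this unit to one end of the carbon chain: C7-C8 to the methylene carbon, C6-O4 to the carbon with the tert-butyl group. The four carbons C6, C1, C5 and C7 remain as the diene, `C=C/C=C\C(C)(C)C` or `C=C/C=C/C(C)(C)C`.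

The list of changing bonds is the same on both paths, and the fork lies in the name of the alkene. The tert-butyl group on C6 and the vinyl unit on C1 stand on one side of the new C1-C6 double bond on the Z-alkene path and on opposite sides of it on the E-alkene path. The reactant on each path is the same ring drawn with the opposite configuration at C6, `CC(C)(C)[C@@H:6]1[CH:1]=[CH:5][CH2:7][C:8](=O)[O:4]1` and `CC(C)(C)[C@H:6]1[CH:1]=[CH:5][CH2:7][C:8](=O)[O:4]1`. These are mirror images, and either enantiomer can take either path. The Z-alkene path is `CC(C)(C)[C@@H:6]1[CH:1]=[CH:5][CH2:7][C:8](=O)[O:4]1>>CC(C)(C)/[CH:6]=[CH:1]\[CH:5]=[CH2:7].O=[C:8]=[O:4]`. The E-alkene path is `CC(C)(C)[C@H:6]1[CH:1]=[CH:5][CH2:7][C:8](=O)[O:4]1>>CC(C)(C)/[CH:6]=[CH:1]/[CH:5]=[CH2:7].O=[C:8]=[O:4]`.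

For the quantities used below, charges are IAO charges and bond orders are Wiberg bond orders in the IAO basis, at B3LYP-D3(BJ)/def2-SVP. Three things are open. How far have the two breaking bonds stretched at each saddle point? How high is each barrier? Where do the two saddle points differ?

Take the Z-alkene path. Its optimised saddle point has 1.79 Å for C7-C8 and 2.31 Å for C6-O4 at the Z-alkene transition state. Turning to the E-alkene path, the optimised structure shows 1.77 Å for C7-C8 and 2.25 Å for C6-O4 at the E-alkene transition state.

Now the energies. In what follows, energies are given in electronic energy at ωB97M-V/def2-TZVP//B3LYP-D3(BJ)/def2-SVP in the gas phase, unless something else is named, and a barrier is counted from the reactant at its lowest located minimum. With both saddle points in hand, the next question is how far each stands above the reactant. Going from the E-alkene path to the Z-alkene path raises the barrier in electronic energy above the reactant at its lowest located minimum at ωB97M-V/def2-TZVP//B3LYP-D3(BJ)/def2-SVP in the gas phase by 12.7 kcal/mol, from 42.7 kcal/mol to 55.4 kcal/mol. On the fork itself, the E-alkene path is favoured over the Z-alkene path, of the paths computed.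

Where do the two transition states differ? Start with the ring bond to O4 in both structures. C6-O4 at the Z-alkene transition state, 2.31 Å, is longer than that bond at the E-alkene transition state, 2.25 Å. Within each structure, which of the two breaking bonds has come further? At the Z-alkene transition state, C6-O4 is further along than C7-C8, and at the E-alkene transition state, C7-C8 is less advanced than C6-O4. Where do the saddle points stand between reactant and products? The transition state is central in both paths. Next come the remaining distance and the charges on the reacting atoms. The two paths are about the same in the C7-C8 distance, the charge on C7, the charge on C6, the charge on O4 and the charge on C8, all at the transition state.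

What of the far end of each path, the separated diene and carbon dioxide set against the ring? The reaction energy in electronic energy between the separate, relaxed molecules of the two sides at ωB97M-V/def2-TZVP//B3LYP-D3(BJ)/def2-SVP in the gas phase on the Z-alkene path, 8.1 kcal/mol, is higher than that on the E-alkene path, 3.8 kcal/mol.

What does the method used for the optimisations say of the two barriers? The barrier in electronic energy above the reactant at its lowest located minimum at B3LYP-D3(BJ)/def2-SVP in the gas phase on the E-alkene path, 36.7 kcal/mol, is lower than that on the Z-alkene path, 48.3 kcal/mol.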